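A: Read the reactant `C[CH:6]1[C:7](=[O:2])CC(O)/[C:1]1=[N:8]/[H]` as drawn. It is a five-membered carbon ring. C1 carries the imine nitrogen N8, and N8 carries H8. C6, next to C1 in the ring, bears a methyl group. C7, next to C6, is the ketone carbon with O2 on it. The ring carbon on the other side of C1 bears a hydroxyl group.

B: And the product?

A: It is the open chain `C/[CH:6]=[C:7](/CC(O)[C:1]#[N:8])[OH:2]`, one molecule. C6-C1 breaks, which opens the ring. N8-H8 breaks and O2-H8 forms, so the hydrogen sits on oxygen in the product. On the drawings the imine becomes a cyano group and the ketone becomes an enol.

B: Which atoms make up the reacting loop?

A: H8, N8, C1, C6, C7 and O2, a ring of six atoms at the transition state.

B: What would one say from the drawings alone about the two key bonds?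

A: The forecaster reasoned that the hydrogen transfer would run ahead of the carbon-carbon cleavage because the migrating proton is light and the oxygen should accept it strongly. It thought the heavy-atom bond would break more gradually. The new bond to oxygen was expected to be well formed at the saddle point, and the carbon-carbon bond was expected to be only moderately stretched.

B: And the height of the barrier?

A: The forecaster argued that a six-membered cyclic fragmentation should cost a good deal but nothing extreme, since a strong carbon-carbon single bond would have to be largely broken.

B: Now the geometry of the saddle point.

A: The calculation gives 1.58 Å for O2-H8 and 1.13 Å for N8-H8 and 2.42 Å for C6-C1 at the transition state. On the bond to oxygen: the forecast of 1.35 Å for O2-H8 was 0.23 Å too short. On the ring bond: the forecast of 2.05 Å for C6-C1 was 0.37 Å too short.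

B: Distances are one measure. What about bond orders?

A: A word on definitions: the bond orders are of Wiberg's kind, in the IAO basis and the charges are IAO charges, at B3LYP-D3(BJ)/def2-SVP on the data set's geometries. On how far each has come: C6-C1 has made 73% of its change in bond order at the transition state, and O2-H8 has made 25% of its change in bond order. For the bond to nitrogen, N8-H8 has made 29% of its change in bond order.

B: How do the two bonds that break compare directly?

A: The bond order of C6-C1 at the transition state, 0.25, is smaller than that of N8-H8, 0.64. On the two bonds of the comparison: the blind forecast that O2-H8 would be further along than C6-C1 at the transition state does not hold: C6-C1 is further along than O2-H8 at the transition state.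

B: Do the neighbouring bonds in the loop show anything at that point?

A: The calculation gives C7-C6 with a bond order of 1.42 at the transition state and C7-O2 with a bond order of 1.39, with C1-N8 with a bond order of 2.35.

B: Where does the charge sit on the two carbons of the opening bond?

A: The calculation finds C6 with a charge of -0.18 e and C1 with a charge of 0.19 e.

B: And the saddle point as a whole?

A: On average the three forming and breaking bonds stand at 42% of their change in bond order, and the saddle point is central. The calculation also gives a synchronicity of 0.64 at the transition state.

B: Then the energies. Under which convention?

A: Here what follows is electronic energy at B3LYP-D3/TZVP in the gas phase wherever nothing else is named, with each barrier counted from the reactant as the data set optimised it on its own. The energies are the RGD1 data set's own, at B3LYP-D3/TZVP; the set assigned the saddle point to this reaction with a trained classifier and reports no path followed from it at a DFT level; bond orders and charges are ours, at B3LYP-D3(BJ)/def2-SVP on the data set's geometries.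

B: How high is the climb?

A: The calculation gives a 69.2 kcal/mol barrier in electronic energy at B3LYP-D3/TZVP in the gas phase (above the reactant as the data set optimised it on its own). On that number: the blind forecast of 33.0 kcal/mol for the barrier in electronic energy at B3LYP-D3/TZVP in the gas phase (above the reactant as the data set optimised it on its own) was 36.2 kcal/mol too low.

B: How do the two sides compare?

A: The calculation gives a reaction energy in electronic energy at B3LYP-D3/TZVP in the gas phase (between the molecules of the two sides, each as the data set optimised it on its own) that comes to 11.9 kcal/mol.

B: And the way back?

A: For ring closure from the enol nitrile the calculation gives a reverse barrier in electronic energy at B3LYP-D3/TZVP in the gas phase (above the product as the data set optimised it on its own) that comes to 57.4 kcal/mol.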